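Exam question: starting from the structures in `C[C:8](C)=[S+:6][O-:7].CC[C:1]#[CH:5]>>CC[C:1]1=[CH:5][C:8](C)(C)[S:6][O:7]1`, which bonds change, where does the transition state lie, and how high is the barrier?

Two bonds have to be made: C8-C5 forms and O7-C1 forms. No pair of atoms bonded on the left comes apart on the right, so nothing has to break outright. The drawing does change bonds that stay in place, however. C8-S6 drops to a single bond; on the left it is the double bond of the sulfine, with S6 carrying the positive formal charge and O7 the negative one. C5-C1 is the triple bond of the alkyne on the left and stands as a double bond in the ring on the right. S6-O7 is drawn single on both sides, and neither S6 nor O7 carries a formal charge in the product.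

C8 bears two methyl groups and stays bonded to both of them. C1 bears the ethyl group, and C5 is the terminal alkyne carbon with its one hydrogen. The new bonds therefore join the carbon with the two methyl groups to the terminal carbon, and the oxygen to the carbon with the ethyl group. The product is a five-membered ring. Going round it, O7 is bonded to C1, C1 to C5, C5 to C8, C8 to S6 and S6 back to O7.

The step drawn here, read from left to right, is a 1,3-dipolar cycloaddition of a sulfine (a thiocarbonyl oxide) to an alkyne.

Two things stay open: where on the path the transition state lies, and how high it stands. Following the path takes energies and bond orders. Unless something else is named, an energy here is an electronic energy at B3LYP-D3(BJ)/def2-SVP in the gas phase, and a barrier is counted from the complex of the two partners. Charges are IAO charges and bond orders are Wiberg bond orders in the IAO basis.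

The atoms to watch are C8 and C5 on the one hand, O7 and C1 on the other. The calculation finds that at 3% of the stretch of the path in which the bonds change the electronic energy at B3LYP-D3(BJ)/def2-SVP in the gas phase is 12.7 kcal/mol above the complex of the two partners, with C8-C5 at 2.58 Å (bond order 0.06), O7-C1 at 2.55 Å (0.06).

Where does the transition state lie? The transition state comes at 35% of the stretch of the path in which the bonds change. The two forming bonds have made 30% of their change in bond order at the transition state, on average: by that measure (under 40% early, over 60% late) it is early; where it lies on the way, in per cent of the stretch, is another measure.

How high does it stand? The climb to it comes out as a barrier of 21.2 kcal/mol in electronic energy above the complex of the two partners at B3LYP-D3(BJ)/def2-SVP in the gas phase, and as a barrier of 28.0 kcal/mol in electronic energy above the complex of the two partners at ωB97M-V/def2-TZVP//B3LYP-D3(BJ)/def2-SVP in the gas phase.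

Past the transition state, the atoms to look at are again C8, C5, O7 and C1. On the computed path, at 97% of the stretch of the path in which the bonds change the electronic energy at B3LYP-D3(BJ)/def2-SVP in the gas phase is 34.2 kcal/mol below the complex of the two partners, with C8-C5 at 1.58 Å (bond order 0.97), O7-C1 at 1.47 Å (0.96). The point at 97% of that stretch is not the path's end: its energy stands 18.6 kcal/mol above the minimum at the product end of the path. The whole step has a reaction energy of -52.8 kcal/mol in electronic energy between the minima at the two ends of the path at B3LYP-D3(BJ)/def2-SVP in the gas phase. Oxidised sulfur needs a larger basis than def2-SVP. On the same geometries the more reliable ωB97M-V/def2-TZVP gives this step a reaction energy of -44.5 kcal/mol.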